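At the reactant end of the path, before any bond has started to change, two molecules stand as drawn. Written with labels on the reacting atoms, the whole reaction is `[BH3-:9][NH3+:1].CCOC[CH:7]=[O:5]>>[BH2:9][NH2:1].CCOC[CH2:7][OH:5]`.

The step drawn here, read from left to right, is a transfer of two hydrogens from an amine borane to a carbonyl group.

Which molecule brings the two hydrogens? It is `[BH3-:9][NH3+:1]`. Boron B9 is joined to nitrogen N1, and each of these atoms carries three hydrogens. H9 is one of the three on B9, and H1 is one of the three on N1. The formal negative charge stands on B9 and the formal positive charge on N1. Apart from each other, these two atoms bear hydrogen alone, with no carbon group on either.

What receives them? The other partner is `CCOC[CH:7]=[O:5]`, an aldehyde. C7 is double-bonded to O5 and carries one hydrogen and a methylene group. That methylene group bears the ethoxy group, so an ether oxygen stands two bonds away from C7. O5 carries nothing but C7.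

Which bonds form? There are two: H1-O5 and H9-C7. The hydrogen H1 ends on the oxygen of the aldehyde, and the hydrogen H9 ends on its carbon.

Which bonds break? Again there are two: H1-N1 and B9-H9. Both of them belong to the amine borane, one at each of its central atoms.

What happens to the carbonyl group? C7-O5 drops to a single bond. No bond to the methylene group or within the ethoxy group is touched by the step.

What stands at the product end? One product is `[BH2:9][NH2:1]`. B9 and N1 are still joined, each now carries two hydrogens, and the drawing shows neither atom with a formal charge. The other product is `CCOC[CH2:7][OH:5]`, an alcohol. O5 now carries the former H1, and C7 carries two hydrogens, the former H9 among them, beside the methylene group with its ethoxy group.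

Energies are electronic, at B3LYP-D3(BJ)/def2-SVP in the gas phase, counted from the complex of the two partners; how far a bond has come means the share made of its change in Wiberg bond order between the path's two ends.

9.1 kcal/mol up to the saddle point, -17.2 kcal/mol from end to end of the path.

The saddle point has H1-O5 at 1.38 Å (bond order 0.28), H9-C7 at 1.42 Å (bond order 0.39), H1-N1 at 1.14 Å (bond order 0.62) and B9-H9 at 1.35 Å (bond order 0.55).

On the mean the four forming and breaking bonds have come 35% of their way at the saddle point; the 97 steps of its class computed alike show a median of 38%, eight of ten between 35% and 41%: this step lies at the lower edge of that span, within a point of its end.

Cut in two at their median reaction energy, -15.3 kcal/mol, these steps stand so: the more downhill half has its saddle points at a median of 38%, the other half at 39%: within a point of each other: in this class the two halves do not part; this step is of the more downhill half.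

Three classes computed alike, in the order of their median reaction energies, each with that median and with the median of how far the bonds have come at its saddle points: a 1,3-dipolar cycloaddition of an azomethine imine to an alkene, 120 steps: -37.5 kcal/mol, 31%; this step's class, 97 steps: -15.3 kcal/mol, 38%; an electrocyclic ring opening of a cyclobutene, 210 steps: -9.5 kcal/mol, 45%.

Eight of ten or more of the steps of this step's class keep within 3 points of its median; allow for as much on a next step of the class.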